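Notes to self: one saddle point, several barriers. The step as drawn is `O=C[C:2]([CH:4]=[CH2:9])=[N+:8]=[N-:7]>>O=C[C:2]1=[CH:4][CH2:9][N:7]=[N:8]1`. C2 carries three groups: the formyl group, the vinyl group made of C4 and C9, and the diazo group, with N8 on C2 and N7 at the open end. The vinyl end C9 and the diazo end N7 are the two atoms that have to meet. The drawn product has a five-membered ring with two adjacent nitrogens, and the formyl group stays outside that ring. C9-N7 forms. C4-C2 rises to a double bond, and C9-C4 and C2-N8 each drop to a single bond.

As drawn, from left to right, this step is a 1,5-electrocyclisation of a vinyldiazo compound to a 3H-pyrazole.

How high is the saddle point? What happens to that height on going from one kind of energy to the next, and from which minimum is it counted?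

Energies are given in electronic energy at ωB97M-V/def2-TZVP//B3LYP-D3(BJ)/def2-SVP in the gas phase, unless something else is named, and a barrier is counted from the reactant at its lowest located minimum. On that footing the step has a barrier of 28.9 kcal/mol in electronic energy above the reactant at its lowest located minimum at ωB97M-V/def2-TZVP//B3LYP-D3(BJ)/def2-SVP in the gas phase.

Bare electronic energy is the bottom rung. With zero-point energy included, the step shows a barrier of 27.9 kcal/mol in electronic energy with zero-point energy above the reactant at its lowest located minimum at ωB97M-V/def2-TZVP//B3LYP-D3(BJ)/def2-SVP in the gas phase. Going from electronic energy to electronic energy with zero-point energy at B3LYP-D3(BJ)/def2-SVP in the gas phase moves the barrier, counted from the reactant at its lowest located minimum, by 1.0 kcal/mol, which counts as about the same.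

What about enthalpy? The calculation has a barrier of 27.2 kcal/mol in enthalpy above the reactant at its lowest located minimum at ωB97M-V/def2-TZVP//B3LYP-D3(BJ)/def2-SVP in the gas phase. Going from electronic energy to enthalpy at B3LYP-D3(BJ)/def2-SVP in the gas phase lowers the barrier, counted from the reactant at its lowest located minimum, by 1.7 kcal/mol.

Free energy comes next, first in the plain harmonic form. Here the step shows a barrier of 28.7 kcal/mol in free energy (harmonic, 1 atm) above the reactant at its lowest located minimum at ωB97M-V/def2-TZVP//B3LYP-D3(BJ)/def2-SVP in the gas phase. Going from electronic energy to free energy (harmonic, 1 atm) at B3LYP-D3(BJ)/def2-SVP in the gas phase moves the barrier, counted from the reactant at its lowest located minimum, by 0.1 kcal/mol, which counts as about the same.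

The treatment of low modes after Grimme places each vibration's entropy between that of a harmonic oscillator and that of a free rotor, the softer the vibration the closer to the rotor, while zero-point energy and enthalpy stay harmonic. With that treatment the step has a barrier of 28.7 kcal/mol in free energy (low modes after Grimme, 1 atm) above the reactant at its lowest located minimum at ωB97M-V/def2-TZVP//B3LYP-D3(BJ)/def2-SVP in the gas phase. Going from electronic energy to free energy (low modes after Grimme, 1 atm) at B3LYP-D3(BJ)/def2-SVP in the gas phase moves the barrier, counted from the reactant at its lowest located minimum, by 0.1 kcal/mol, which counts as about the same.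

The standard state is the last rung. The harmonic form now gives a barrier of 28.7 kcal/mol in free energy (harmonic, 1 M) above the reactant at its lowest located minimum at ωB97M-V/def2-TZVP//B3LYP-D3(BJ)/def2-SVP in the gas phase. The Grimme form gives a barrier of 28.7 kcal/mol in free energy (low modes after Grimme, 1 M) above the reactant at its lowest located minimum at ωB97M-V/def2-TZVP//B3LYP-D3(BJ)/def2-SVP in the gas phase.

And the zero? Everything so far starts from the reactant at its lowest located minimum. The path from the saddle point also ends in a minimum on the reactant side, a starting point of its own. Counted from there, the step has a barrier of 28.9 kcal/mol in electronic energy above the minimum at the reactant end of the path at ωB97M-V/def2-TZVP//B3LYP-D3(BJ)/def2-SVP in the gas phase.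

Where does the step lead? The path has a reaction energy of 1.7 kcal/mol in electronic energy between the minima at the two ends of the path at B3LYP-D3(BJ)/def2-SVP in the gas phase. The step has a reaction energy of -6.3 kcal/mol in electronic energy between the minima at the two ends of the path at ωB97M-V/def2-TZVP//B3LYP-D3(BJ)/def2-SVP in the gas phase.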